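Take the bonds you have to make in `C[N+:1](=[CH2:6])[N-:2]C(=O)C(F)(F)F.c1ccc([C:8]#[CH:3])nc1>>C[N:1]1[CH2:6][CH:3]=[C:8](c2ccccn2)[N:2]1C(=O)C(F)(F)F`: C6-C3 and N2-C8. The step drawn here, read from left to right, is a 1,3-dipolar cycloaddition of an azomethine imine to an alkyne. Which molecule brings what? One molecule, `[CH2:6]=[N+:1](C)[N-:2]C(=O)C(F)(F)F`, has a chain of three atoms: C6, N1 and N2. C6 is a methylene end, joined by a double bond to N1. N1 carries the formal positive charge and a methyl group, and a single bond joins it to N2. N2 carries the formal negative charge and a trifluoroacetyl group, attached through the carbonyl carbon. The other molecule, `[CH:3]#[C:8]c1ccccn1`, is a terminal alkyne: C3 bears one hydrogen, and C8 bears a pyridine ring, attached through the ring carbon next to the ring nitrogen. Does any bond break outright? None does, but two bonds change their drawn order. C6-N1 drops to a single bond. C3-C8 is triple in the alkyne and double in the product. Where does each new bond go? The methylene end C6 bonds to the hydrogen-bearing C3, and N2 bonds to C8, the carbon with the pyridine ring. What is new in the product, `C[N:1]1[CH2:6][CH:3]=[C:8](c2ccccn2)[N:2]1C(=O)C(F)(F)F`? A five-membered ring has closed through N1, C6, C3, C8 and N2, and neither nitrogen carries a formal charge.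

The class here is one where two molecules meet at the saddle point; the barriers stand above the separated molecules, and B3LYP-D3(BJ)/def2-SVP, gas phase, supplied energies, geometries and harmonic frequencies. No vibration is ever at rest; what all of them keep at absolute zero is the zero-point energy, and its change enters the barrier. This step shows 3.0 kcal/mol as electronic barrier and 3.6 kcal/mol with zero-point energy, hence a correction of +0.6 kcal/mol. The class is counted over 392 steps: their median correction is +1.0 kcal/mol, and four in five of them fall between +0.7 kcal/mol and +1.4 kcal/mol; the step told here lies under that range. Expect a further step's barrier with zero-point energy to be its electronic barrier plus 1.0 kcal/mol, with a margin of 0.4 kcal/mol, as in at least four of five counted steps of the class. 3.0 kcal/mol plus 1.0 kcal/mol makes 4.0 kcal/mol; computed: 3.6 kcal/mol; the gap, 0.4 kcal/mol, lies inside the margin; the margin is the longer of that range's two sides from the median, so a step beyond the end nearer the median can still lie inside it. On the same geometries the more reliable ωB97M-V/def2-TZVP gives this step an electronic barrier of 11.0 kcal/mol.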